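Two groups sit on the ring of `CC(C)(C)[C:7]1=[C:9](C(F)F)[C:2](=[O:10])[C:8](=[O:1])[O:6]1`, and both stand on its carbon-carbon double bond: a tert-butyl group on C7 and a difluoromethyl group on C9. The other ring positions carry oxygen. C2 bears the carbonyl oxygen O10, C8 bears the carbonyl oxygen O1, and O6 is the ring oxygen, bonded to C7 on one side and to C8 on the other. The ring has five members as drawn: four carbons and one oxygen. C2 and C8 are neighbouring carbonyl carbons, and C8 carries no group beyond O1 and its two ring bonds.

The reaction as drawn is `CC(C)(C)[C:7]1=[C:9](C(F)F)[C:2](=[O:10])[C:8](=[O:1])[O:6]1>>CC(C)(C)[C:7]([C:9](C(F)F)=[C:2]=[O:10])=[O:6].[C-:8]#[O+:1]`. As drawn, from left to right, this step is a loss of carbon monoxide from a furan-2,3-dione to an alpha-oxoketene.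

One molecule goes to two here. Two bonds break, and both of them are bonds to C8: O6-C8 breaks, which opens the ring, and C8-C2 breaks, which releases C8 with its oxygen O1. These two atoms leave as carbon monoxide, `[C-:8]#[O+:1]`, and C8-O1 goes from the double bond of the ring carbonyl to the triple bond drawn for that molecule. No bond forms between atoms that were unbonded in the reactant. Every other change in the drawing is a change of bond order along the atoms that stay.

Those atoms make up the open chain `CC(C)(C)[C:7](=[O:6])[C:9](=[C:2]=[O:10])C(F)F`. Of the five ring atoms, C8 alone leaves, while O6, C7, C9 and C2 stay in one molecule. O6 keeps only its bond to C7, and O6-C7 rises to a double bond, which makes C7 a ketone carbon. C9-C7 drops to a single bond. C2-C9 rises to a double bond, so C2 becomes the central carbon of the ketene unit, with double bonds to C9 and to O10. C2-O10 is drawn double at both ends of the step. In the product, C7 still carries the tert-butyl group and C9 still carries the difluoromethyl group, and C9 stands between the ketone carbon C7 and the ketene carbon C2.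

The drawn ends name the bonds that change. They leave open where the saddle point lies on the path between them.

A bond's progress is the share made of its change in Wiberg bond order from end to end of the path; the energies, electronic, in the gas phase, at B3LYP-D3(BJ)/def2-SVP, count from the minimum at the reactant end of the path. This step's barrier is 34.4 kcal/mol and its reaction energy +22.9 kcal/mol. The saddle point in numbers: O6-C8 2.16 Å (bond order 0.18) and C8-C2 2.19 Å (bond order 0.28). The 158 steps of its class, computed alike, have a median of 69% for how far the two breaking bonds have come at the saddle point, and eight of ten lie between 65% and 74%; here it is 75% on the mean: this step lies at the upper edge of that span. Cut in two at their median reaction energy, +18.8 kcal/mol, these steps part so: the less uphill half has its saddle points at a median of 67%, the other half at 72%: in this class the bonds have come less far at the saddle points of the less uphill steps; this step is of the more uphill half. Beside two other classes computed alike, from the most downhill on, each with its median reaction energy and the median of how far the bonds have come at its saddle points: a loss of carbon dioxide from a dioxazolone to an isocyanate (the Lossen type), 65 steps: -46.0 kcal/mol, 45%; a 1,3-dipolar cycloaddition of a nitrone to an alkene, 415 steps: -20.9 kcal/mol, 39%; this step's class, 158 steps: +18.8 kcal/mol, 69%. Of every 100 steps of this step's class 78 have the bond in O6-C8's place further along at the saddle point, 0 the one in C8-C2's place, and in 22 the two are level or no call can be made; for this step no call can be made. B3LYP-D3(BJ)/def2-SVP puts this step's reaction energy too high: on the same geometries ωB97M-V/def2-TZVP gives +15.8 kcal/mol. At ωB97M-V/def2-TZVP the median reaction energy for this step's class would be about +12 kcal/mol in place of +18.8 kcal/mol.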